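`C[N:4]=[N+:9]=[N-:8].Brc1ccc([C:1]#[CH:2])cc1>>C[n:4]1[n:9][n:8][c:1](-c2ccc(Br)cc2)[cH:2]1`

`CS(=O)(=O)[N:4]=[N+:9]=[N-:8].Brc1ccc([C:1]#[CH:2])cc1>>CS(=O)(=O)[n:4]1[n:9][n:8][c:1](-c2ccc(Br)cc2)[cH:2]1`

The two reactions drawn here belong to one class: read from left to right, each is a 1,3-dipolar cycloaddition of an azide to an alkyne.

One change separates the two drawings: the group on N4. In the methyl member N4 carries a methyl group, which makes the azide methyl azide. In the methylsulfonyl member N4 carries a methylsulfonyl group, attached through its sulfur, and that sulfur also holds two oxygens and a methyl carbon; the azide there is methanesulfonyl azide.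

Everything else is shared. The azide is a chain of three nitrogens: N4 carrying the group, N9 in the middle with a formal plus charge, and N8 at the end with a formal minus charge. The partner in both members is the same terminal alkyne: C2 carries a hydrogen, and C1 carries a benzene ring with bromine para to the alkyne.

In both members two bonds form, N4-C2 and N8-C1, and none breaks as drawn. C2-C1, a triple bond in the alkyne, becomes a ring bond in the product. The changed group sits directly on N4, an atom that gains a bond.

Each product is a triazole, a five-membered ring of three nitrogens and two carbons. Going round the ring: N4, N9, N8, C1, C2, then back to N4. N4 keeps its group, C1 keeps the bromophenyl ring, and C2 keeps its hydrogen.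

Two barriers that lie 1.0 kcal/mol or less apart count as too close to call; all barriers here are electronic energies in the gas phase; the two barriers have the same kind of zero: the separated molecules; the geometries come from B3LYP-D3(BJ)/def2-SVP for both levels.

At M06-2X/def2-TZVP the calculation gives 22.6 kcal/mol for the methyl member and 23.7 kcal/mol for the methylsulfonyl member: the two lie 1.1 kcal/mol apart, and the methyl member has the lower barrier.

For the methyl member the barrier at ωB97M-V/def2-TZVP is 20.2 kcal/mol, for the methylsulfonyl member it is 20.9 kcal/mol: the two lie 0.7 kcal/mol apart, too close to call.

Going from M06-2X/def2-TZVP to ωB97M-V/def2-TZVP, the barrier of the methyl member moves by -2.4 kcal/mol, that of the methylsulfonyl member by -2.8 kcal/mol: the gap (the methylsulfonyl member's barrier less the methyl member's) goes from +1.1 kcal/mol to +0.7 kcal/mol and so moves by 0.4 kcal/mol.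

Across 510 counted pairs of 385 reactions in this class, the median size of a barrier's move is 2.6 kcal/mol, that of a gap's move 0.1 kcal/mol; 0.3 kcal/mol or less is the move of eight gaps in ten; counted over the 275 pairs whose gap is called at M06-2X/def2-TZVP: the same order at ωB97M-V/def2-TZVP in 258, the other order in none, too close to call in 17; the count takes in this pair too.

With a further pair of the class in view, what the gap is at M06-2X/def2-TZVP serves as the estimate at ωB97M-V/def2-TZVP, and eight of ten stay within 0.3 kcal/mol of that; a barrier by itself moves by 2.6 kcal/mol in the median, at least twice as far as a gap (0.1 kcal/mol); how true either level is lies outside these numbers.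

This pair's own move of the gap, 0.4 kcal/mol, lies beyond the 0.3 kcal/mol that covers eight cases of ten; the order of the two is called at M06-2X/def2-TZVP and too close to call at ωB97M-V/def2-TZVP.

How often such an estimate holds was counted on some computed cases of the class; for further cases it may hold less often.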